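Notes to self, starting with what sits on the reacting atoms as drawn in `[CH:7]#[CH:9].Fc1c(F)c(F)c([S:2][OH:5])c(F)c1F>>Fc1c(F)c(F)c([S@@:2]([CH:9]=[CH2:7])=[O:5])c(F)c1F`. As drawn, from left to right, this step is a syn addition of a sulfenic acid to an alkyne over five centres, giving the vinyl sulfoxide. The alkyne partner is ethyne, `[CH:7]#[CH:9]`: C7 and C9 are joined by a triple bond and each carries one hydrogen, with no substituent on either end. The other partner, `Fc1c(F)c(F)c([S:2][OH:5])c(F)c1F`, is a sulfenic acid built on a pentafluorophenyl ring. S2 has two neighbours, O5 and one ring carbon; O5 has two neighbours, S2 and H5. The ring is a six-membered carbon ring with a fluorine on each of the five carbons that do not carry sulfur, so both ring positions next to the sulfur-bearing carbon hold fluorine. On the hydrogen side, O5-H5 breaks and C7-H5 forms, which hands H5 from oxygen to one alkyne carbon. At the other alkyne carbon, C9-S2 forms, joining sulfur to carbon. What is new in the product, `Fc1c(F)c(F)c([S@@:2]([CH:9]=[CH2:7])=[O:5])c(F)c1F`: C7 is a methylene end carrying the former H5 and its original hydrogen, C9 carries its own hydrogen and S2, and C7-C9 is drawn as a double bond. S2 bears the ring, C9 and a doubly bonded O5, and it is drawn with a defined configuration. Electronic energies in the gas phase, barriers from the separated molecules; both levels on geometries from B3LYP-D3(BJ)/def2-SVP. -4.9 kcal/mol: by so much this step's barrier moves from B3LYP/def2-SVP, 16.3 kcal/mol, to B3LYP-D3(BJ)/def2-SVP, 11.4 kcal/mol. Computed alike, 338 steps of its class show a median move of -6.4 kcal/mol; the middle eight tenths reach from -9.1 kcal/mol to -5.1 kcal/mol: this step lies over the upper end of that span. For a next step computed alike, put the B3LYP-D3(BJ)/def2-SVP barrier at the B3LYP/def2-SVP barrier plus the class's median, allowance 2.7 kcal/mol: it held in eight of ten or more of these steps. Left as they are, this step's two barriers are 4.9 kcal/mol apart; after the median is added the sum, 9.9 kcal/mol, stands 1.5 kcal/mol away, within the allowance; that allowance is the span's longer side from the median: a step can lie beyond the end nearer the median and within the allowance. This step belongs to the 338 steps counted.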